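`[H]/[N:4]=[N:9]\C.C[CH:3]([NH2:6])[NH2:7]`

Student: If I put a methyl group on N9 of the diazene in place of its hydrogen, what happens to the barrier of this group transfer?

Start with the structures as drawn. The methyl member is `[H]/[N:4]=[N:9]\C.C[CH:3]([NH2:6])[NH2:7]>>[H]/[N:7]=[CH:3]\C.C[N:9]([NH2:4])[NH2:6]`, and the hydrogen member is `C[CH:3]([NH2:7])[NH2:6].[H]/[N:4]=[N:9]\[H]>>[H]/[N:7]=[CH:3]\C.[NH2:4][NH:9][NH2:6]`. The diamine `C[CH:3]([NH2:6])[NH2:7]` is common to the two reactions. In each, N4-H7 forms and N9-N6 forms, while N7-H7 breaks and C3-N6 breaks, and the reacting atoms make a ring of six atoms. The group that varies sits directly on N9, an atom that receives a new bond. C3 carries a methyl group in both members.

From the structures alone, the forecaster reasoned that a group on N9 would be felt right at the forming nitrogen-nitrogen bond. It reasoned that a methyl group there would get in the way of the incoming amino nitrogen. The forecaster argued that the methyl group would also push electron density into the diazene, so that N9 should accept a lone pair of nitrogen less readily. The hydrogen member was therefore expected to cross more easily.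

Now the energies, with one convention: unless something else is named, an energy here is an electronic energy at ωB97M-V/def2-TZVP on geometries from B3LYP-D3(BJ)/def2-SVP in the gas phase, and a barrier is counted from the complex of the two partners. On the comparison of the barriers, the blind forecast that the hydrogen member would have the lower barrier does not hold: the barrier in electronic energy above the complex of the two partners at ωB97M-V/def2-TZVP//B3LYP-D3(BJ)/def2-SVP in the gas phase for the hydrogen member, 63.0 kcal/mol, and that for the methyl member, 62.9 kcal/mol, are about the same. From one member to the other, the calculation gives that the barrier in electronic energy above the complex of the two partners at ωB97M-V/def2-TZVP//B3LYP-D3(BJ)/def2-SVP in the gas phase of the methyl member and that of the hydrogen member lie 0.1 kcal/mol apart, which counts as about the same.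

Next, the transition states, bond by bond. How far a bond has come is counted in bond orders, and the bond orders are of Wiberg's kind, in the IAO basis, at B3LYP-D3(BJ)/def2-SVP. The varied group stands on N9. N9-N6 is the bond to ask about at the start: the calculation finds that the share of its change in bond order that N9-N6 has made at the transition state of the hydrogen member, 63%, and that at the transition state of the methyl member, 63%, are about the same, and in length N9-N6 at the transition state of the hydrogen member, 1.77 Å, and that bond at the transition state of the methyl member, 1.75 Å, are about the same. N6 is the atom that leaves C3. For that bond, the share of its change in bond order that C3-N6 has made at the transition state of the hydrogen member, 35%, and the share of its change in bond order that N6-C3 has made at the transition state of the methyl member, 33%, are about the same, and C3-N6 at the transition state of the hydrogen member, 1.72 Å, and N6-C3 at the transition state of the methyl member, 1.71 Å, are about the same. Then the hydrogen transfer at the other side of the ring: the share of its change in bond order that N4-H7 has made at the transition state of the hydrogen member, 64%, and that at the transition state of the methyl member, 62%, are about the same, and the share of its change in bond order that N7-H7 has made at the transition state of the hydrogen member, 65%, and the share of its change in bond order that H7-N7 has made at the transition state of the methyl member, 63%, are about the same.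

Within each member the calculation also tells how the bonds stand to one another. At the transition state of the methyl member, N4-H7, N9-N6 and H7-N7 are about equally far along, and at the transition state of the methyl member, N6-C3 is less advanced than N9-N6. At the transition state of the hydrogen member, N4-H7, N9-N6 and N7-H7 are about equally far along, and at the transition state of the hydrogen member, N9-N6 is further along than C3-N6. On the place of the saddle point along the path, the transition state is central in both members.

What remains is where the step ends: the calculation finds that the reaction energy in electronic energy between the minima at the two ends of the path at ωB97M-V/def2-TZVP//B3LYP-D3(BJ)/def2-SVP in the gas phase for the methyl member, 17.5 kcal/mol, is higher than that for the hydrogen member, 16.0 kcal/mol.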